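Exam question: for the reaction `C[N+:1](=[CH2:6])[N-:5]C(=O)C(F)(F)F.COC(=O)[CH:3]=[CH2:7]>>COC(=O)[C@H:3]1[N:5](C(=O)C(F)(F)F)[N:1](C)[CH2:6][CH2:7]1`, trace the path from the reactant end to the product end, and state where the transition state lies and in what order the bonds change.

The step drawn here, read from left to right, is a 1,3-dipolar cycloaddition of an azomethine imine to an alkene.

The answer starts at the reactant end, with the two molecules as drawn: `C[N+:1](=[CH2:6])[N-:5]C(=O)C(F)(F)F` and `COC(=O)[CH:3]=[CH2:7]`. In the azomethine imine, N1 carries the formal positive charge and holds three groups: a methyl group, the methylene carbon C6 through a double bond, and N5 through a single bond. N5 carries the formal negative charge and is bonded to the carbonyl carbon of a trifluoroacetyl group. In the alkene, C3 holds the ester group and a hydrogen, and a double bond joins it to the methylene carbon C7. No bond links the two molecules here.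

The drawn product is `COC(=O)[C@@H:3]1[CH2:7][CH2:6][N:1](C)[N:5]1C(=O)C(F)(F)F`. It holds a five-membered ring with two neighbouring nitrogens and three carbons. Read round that ring, the atoms are N1, C6, C7, C3 and N5. Comparing the two sides, C6-C7 forms between the two methylene carbons, and N5-C3 forms between the negatively charged nitrogen and the carbon bearing the ester group. C6-N1 drops to a single bond, and C7-C3 drops to a single bond. The methyl group, the trifluoroacetyl group and the ester group stay on N1, N5 and C3 in the product. The transition state of this path is endo, with the ester carbonyl group s-cis to the reacting C7-C3 double bond.

Two conventions apply from here on. Energies are given in electronic energy at B3LYP-D3(BJ)/def2-SVP in the gas phase and a barrier is counted from the complex of the two partners, unless something else is named. By bond order is meant the Wiberg bond order in the IAO basis.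

The path itself comes next. The atoms to watch are C6 and C7, and beside them N5 and C3. 24% into the stretch of the path in which the bonds change, the electronic energy at B3LYP-D3(BJ)/def2-SVP in the gas phase stands at 9.6 kcal/mol above the complex of the two partners; C6-C7 is 2.21 Å long (bond order 0.28), N5-C3 is 2.61 Å long (0.10).

Where does the transition state lie? The transition state lies at 35% of the stretch of the path in which the bonds change. How high does it stand? The calculation gives an 11.2 kcal/mol barrier at B3LYP-D3(BJ)/def2-SVP in the gas phase, in electronic energy, above the complex of the two partners. Beside it stands a 15.7 kcal/mol barrier at ωB97M-V/def2-TZVP//B3LYP-D3(BJ)/def2-SVP in the gas phase, in electronic energy, above the complex of the two partners.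

How early or late is that point? Early or late is judged here by the bond orders: on average the two forming bonds have come 33% of their way at the transition state (early under 40%, late over 60%), which makes it early; the place on the way, in per cent of the stretch, is a second measure. Which of the two forming bonds has come further there? At the transition state, C6-C7 is further along than N5-C3. Do the two bonds change together or one after the other? Along the path N5-C3 lags behind C6-C7. At what places on the path does each bond pass the middle of its change? C6-C7 reaches half of its change at 36% of the stretch of the path in which the bonds change, and N5-C3 reaches half of its change at 71% of that stretch.

The bond to look at now is N5-C3, on the side of the carbon bearing the ester group. 51% into the stretch of the path in which the bonds change, the electronic energy at B3LYP-D3(BJ)/def2-SVP in the gas phase stands at 7.0 kcal/mol above the complex of the two partners; C6-C7 is 1.70 Å long (bond order 0.80), N5-C3 is 2.42 Å long (0.28).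

The point at 51% of that stretch is not the path's end: its energy stands 34.9 kcal/mol above the minimum at the product end of the path. For the step as drawn, the calculation finds a -27.9 kcal/mol reaction energy at B3LYP-D3(BJ)/def2-SVP in the gas phase, in electronic energy, between the minima at the two ends of the path.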